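`c1cc[n:4][c:7]2c1n[c:5]([S:3][C@@H](C)C(O)=O)[n:6]2-[c:8]1[c:1]2c(c(c[cH:2]1)C1CC1)ccc[cH:10]2`

The part that moves is the single bond N6-C8, the axis joining a fused heteroaromatic ring system to a naphthalene: `c1cc[n:4][c:7]2c1n[c:5]([S:3][C@@H](C)C(O)=O)[n:6]2-[c:8]1[c:1]2c(c(c[cH:2]1)C1CC1)ccc[cH:10]2`. What happens here is the passage of two joined aromatic rings through a common plane. The ring system on N6 is an imidazole fused to a pyridine, and the naphthalene carries a cyclopropyl ring on the carbon opposite C8. OrbMol v2 (a neural network potential) provided both geometries and energies. Of the four atoms beside the axis, C7 belongs to a fused ring, C5 bears a sulfur substituent, C2 bears a hydrogen and C1 belongs to a fused ring. The sulfur S3 leads on to a propanoic acid chain, N4 is bonded to C7, and H10 sits on the ring carbon bonded to C1. In the flat form C5 lines up with C2, and C7 with C1. Start and end carry the same drawing, and every bond stays in place, with the acid chain and the cyclopropyl ring as passengers on the outer edges. The drawing leaves several questions open. How far does the twist between the rings go at the top of the path? How near do S3 and H2 come, and how near N4 and H10? Does the axis stretch, and does the angle at C8 bend? What barrier does the passage carry, and where does the end lie against the start? The shape along the path answers these in turn. At the transition state the twist of one ring against the other comes to 5°; it is about 85° before the turn and about 80° after the turn. At the saddle point the torsion C5-N6-C8-C1 comes to 172°. The potential mimics ωB97M-V with def2-TZVPD. Where C5 passes C2, S3···H2 closes to 2.17 Å at the saddle point. At the transition state, where C7 meets C1, N4···H10 is down to 2.09 Å. At the transition state N6-C8 is 1.45 Å; it is 1.43 Å before the turn and 1.43 Å after the turn. The angle N6-C8-C2 reads 117° at the saddle point, against 120° before the turn and 120° after the turn. Barriers start from the starting form, in gas-phase electronic energy. The path from start to end crosses a 27.0 kcal/mol barrier. The path was followed from one initial conformer. The end lies at 0.0 kcal/mol against the start, which counts as level. The passage with C5 facing C1 was not computed.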